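Before any number, what do the drawings alone settle? Both reactants, `CCC(=O)Cc1nnn(C)n1` and `Cn1nnc(CC2CCCC2)n1`, are five-membered rings of one carbon and four nitrogen atoms. The labelled reaction of the propanoyl member is `CCC(=O)C[c:8]1[n:2][n:1][n:6](C)[n:5]1>>CCC(=O)C[C:8]#[N+:5][N-:6]C.[N:2]#[N:1]`, and the cyclopentyl member carries the same labels. A methyl group stands on N6 and a methylene group on C8. C8-N2 breaks and N6-N1 breaks in the same step, and N2 and N1 leave as dinitrogen. The one change sits on that methylene: it carries a propanoyl group in one member and a cyclopentyl ring in the other. Neither group stands on a reacting atom or next to one; the methylene stands between each group and C8.

The forecaster reasoned that the saturated methylene would insulate either group from C8 and leave only a damped inductive effect. It reasoned that the carbonyl of the propanoyl member should stabilise developing charge on C8 a little, while the cyclopentyl ring should offer nothing of the kind. The forecaster concluded that the two barriers would come out about the same, and that the propanoyl member would have the marginally lower barrier.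

Energies are given in electronic energy at ωB97M-V/def2-TZVP//B3LYP-D3(BJ)/def2-SVP in the gas phase, unless something else is named, and a barrier is counted from the reactant at its lowest located minimum. As to the two barriers, the blind forecast that the two barriers would come out about the same does not hold: the barrier in electronic energy above the reactant at its lowest located minimum at ωB97M-V/def2-TZVP//B3LYP-D3(BJ)/def2-SVP in the gas phase for the cyclopentyl member, 50.3 kcal/mol, is lower than that for the propanoyl member, 51.5 kcal/mol. How far apart do they stand? The barrier in electronic energy above the reactant at its lowest located minimum at ωB97M-V/def2-TZVP//B3LYP-D3(BJ)/def2-SVP in the gas phase of the cyclopentyl member lies 1.2 kcal/mol below that of the propanoyl member. The blind forecast of 0.6 kcal/mol for the gap between the two barriers in electronic energy above the reactant at its lowest located minimum at ωB97M-V/def2-TZVP//B3LYP-D3(BJ)/def2-SVP in the gas phase came out 0.6 kcal/mol too small.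

What has to be known next is how each transition state looks, bond by bond. The change stands on the methylene at C8. The bonds to ask about are C8-N2 and then N6-N1. For the progress of these bonds, the bond orders are of Wiberg's kind, in the IAO basis, at B3LYP-D3(BJ)/def2-SVP. The two members are about the same in the C8-N2 distance, the N6-N1 distance, the mean share of their change in bond order that the two breaking bonds have made and the synchronicity, all at the transition state. Along the path, the transition state is late in both members.

Where does the step end? Each member gives dinitrogen and a second molecule, `CCC(=O)CC#[N+][N-]C` from the propanoyl member and `C[N-][N+]#CCC1CCCC1` from the cyclopentyl member. The reaction energy in electronic energy between the separate, relaxed molecules of the two sides at ωB97M-V/def2-TZVP//B3LYP-D3(BJ)/def2-SVP in the gas phase for the cyclopentyl member, 27.3 kcal/mol, is lower than that for the propanoyl member, 28.4 kcal/mol.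

A last question: what do the two barriers look like at the level of the geometries? The barrier in electronic energy above the reactant at its lowest located minimum at B3LYP-D3(BJ)/def2-SVP in the gas phase for the propanoyl member, 44.2 kcal/mol, and that for the cyclopentyl member, 43.3 kcal/mol, are about the same.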